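Start with the groups at the reacting atoms, which you can read straight from the drawing: `C[C:6](C)=[S+:4][O-:8].C[C:1]#[C:2]Br>>C[C:6]1(C)[S:4][O:8][C:2](Br)=[C:1]1C`. As drawn, from left to right, this step is a 1,3-dipolar cycloaddition of a sulfine (a thiocarbonyl oxide) to an alkyne. What do you see on the sulfine? C6 carries two methyl groups and is doubly bonded to S4, which bears the positive charge, while O8 on S4 bears the negative one. And on the alkyne? C1 carries a methyl group and C2 a bromine atom, with a triple bond between these two carbons. Now look at the other side of the arrow: there you have one neutral molecule, a five-membered ring of C6, S4, O8, C2 and C1. Which bonds are new? C6-C1 forms, and O8-C2 forms. What is gone? No atom leaves its partner: C6-S4 drops to a single bond, and C1-C2 drops to a double bond. Reaction energies are differences between the separate, relaxed molecules of the two sides; both levels are run on one set of geometries, from B3LYP-D3(BJ)/def2-SVP; electronic energies in the gas phase are used throughout. This step's reaction energy reads -60.1 kcal/mol at B3LYP-D3(BJ)/def2-SVP and -43.1 kcal/mol at B3LYP-D3(BJ)/def2-TZVP, a shift of +17.0 kcal/mol. For this class (679 counted steps), the median shift is +19.0 kcal/mol and eight of ten fall between +17.7 kcal/mol and +20.7 kcal/mol; among those counted, this step lies under that span. Given a further step of the class, add 19.0 kcal/mol to the value at B3LYP-D3(BJ)/def2-SVP, and the result estimates that step's reaction energy at B3LYP-D3(BJ)/def2-TZVP; 1.7 kcal/mol is the margin, as far as that span reaches from the median; that margin is on the change of level alone. This step by the rule: -60.1 kcal/mol plus 19.0 kcal/mol comes to -41.1 kcal/mol; the calculation at B3LYP-D3(BJ)/def2-TZVP has -43.1 kcal/mol, a gap of 2.0 kcal/mol, outside the margin.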